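What could the forecaster see? It had the drawn structures, the list of bonds that change, the level and the medium. It had no energy, no length and no bond order from the calculation.

The drawing of `CCC[n:3]1[n:7][n:6][c:5](-c2ccccc2)[n:2]1` shows a five-membered ring of four nitrogens and one carbon. C5 bears the phenyl group and N3 bears the propyl group. N2 stands between N3 and C5, and N6 and N7 complete the ring on the other side.

The step drawn here, read from left to right, is a loss of dinitrogen from a 2,5-disubstituted tetrazole to a nitrile imine.

The bonds C5-N6 and N3-N7 break. N6 and N7 leave as dinitrogen, drawn with a triple bond. The other product, `CCC[N-:3][N+:2]#[C:5]c1ccccc1`, is an open chain that keeps the propyl group on N3 and the phenyl group on C5, with N2 between them and a triple bond drawn from N2 to C5.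

What should the climb cost? The forecaster reasoned that the cost would come from giving up the stabilization of the ring and from stretching two sigma bonds at once. It thought that the payoff from dinitrogen would arrive only toward the end of the event. From this balance the forecaster inferred a figure for the barrier.

Which ring bond should stretch the more? The forecaster mistakenly judged C5-N6 to be the weaker of the two, though in such a ring the nitrogen-nitrogen bond N3-N7 is the weaker. It expected C5-N6 to be the more stretched bond at the saddle point, with N3-N7 somewhat shorter.

Where should the saddle point sit along the path? The forecaster argued that the step would be endothermic. It also assumed that both bonds would be stretched well past equilibrium there, with dinitrogen almost formed. The forecaster concluded that the transition state would be late.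

Now the optimised geometries, beginning with the carbon-nitrogen bond in the ring. The path takes it from C5-N6 measuring 1.36 Å at the reactant end of the path to C5-N6 measuring 1.83 Å at the transition state. The forecast of 2.10 Å for C5-N6 came out 0.27 Å too long.

The other opening bond runs from N3-N7 measuring 1.33 Å at the reactant end of the path to N3-N7 measuring 2.16 Å at the transition state. The forecast of 1.90 Å for N3-N7 came out 0.26 Å too short.

How much energy does this stretching take? Unless something else is named, an energy here is an enthalpy at ωB97M-V/def2-TZVP on geometries from B3LYP-D3(BJ)/def2-SVP in the gas phase, and a barrier is counted from the minimum at the reactant end of the path. The path has a single stage. For the step as a whole, the calculation has a reaction energy in enthalpy between the minima at the two ends of the path at ωB97M-V/def2-TZVP//B3LYP-D3(BJ)/def2-SVP in the gas phase that comes to 24.9 kcal/mol. The climb to the saddle point comes to a barrier of 49.0 kcal/mol in enthalpy above the minimum at the reactant end of the path at ωB97M-V/def2-TZVP//B3LYP-D3(BJ)/def2-SVP in the gas phase. The blind forecast of 40.0 kcal/mol for the barrier in enthalpy above the minimum at the reactant end of the path at ωB97M-V/def2-TZVP//B3LYP-D3(BJ)/def2-SVP in the gas phase came out 9.0 kcal/mol too low.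

What has happened to the electrons at that point? Bond orders are Wiberg bond orders in the IAO basis and charges are IAO charges, at B3LYP-D3(BJ)/def2-SVP. The propyl-bearing nitrogen runs from N3 with a charge of 0.15 e at the reactant end of the path to N3 with a charge of -0.18 e at the transition state. In the departing pair, the path runs from N6 with a charge of -0.22 e at the reactant end of the path to N6 with a charge of -0.07 e at the transition state.

How far have the bonds come? The other two changing bonds show a bond order of 1.86 for C5-N2 and a bond order of 2.52 for N7-N6. C5-N6 stands at 63% of its change in bond order, and N3-N7 stands at 75% of its change in bond order. The two breaking bonds have made 69% of their change in bond order on average, and the calculation has a synchronicity of 0.91 at the transition state. As to where the saddle point sits, the blind forecast that the transition state would be late holds: the saddle point is late.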